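Methyl azide, `C[N:7]=[N+:1]=[N-:2]`, carries its methyl group on N7, with N1 in the middle of the chain and N2 as the terminal nitrogen. The alkene `N#CC[C:9]1=[CH:8]CCCC1` has its double bond inside a six-membered ring. C8 bears one hydrogen and a ring methylene, while C9 bears the cyanomethyl group and a ring methylene. The two molecules can be joined as drawn in `C[N:7]=[N+:1]=[N-:2].N#CC[C:9]1=[CH:8]CCCC1>>C[N:7]1[N:1]=[N:2][C@@:9]2(CC#N)CCCC[C@@H:8]12`. Two new bonds must link them, one at each end of the azide, and a five-membered ring closes across the former double bond. The azide can meet the alkene in two orientations, and the same atoms take part in both. In the cyanomethyl-bearing carbon at terminal nitrogen path, N7-C8 and N2-C9 form, and the product is `C[N:7]1[N:1]=[N:2][C@@:9]2(CC#N)CCCC[C@@H:8]12`. In the cyanomethyl-bearing carbon at substituted nitrogen path, N7-C9 and N2-C8 form, and the product is `C[N:7]1[N:1]=[N:2][C@H:8]2CCCC[C@:9]21CC#N`. On both paths, C8-C9 drops to a single bond and N7-N1 drops to a single bond. Both paths start from the same separated molecules and pass through one saddle point each.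

From the structures one would expect the two orientations to differ mainly at C9. The forecaster judged that the electronic effects at C8 and C9 would largely cancel. The forecaster reasoned that the methyl group on N7 would come close to the cyanomethyl arm and the neighbouring ring methylene if N7 bonded to C9. The forecaster thought that C8 would be the less encumbered partner for N7 and that the slimmer N2 could take C9. The forecaster expected that this contact would decide the matter and that the cyanomethyl-bearing carbon at terminal nitrogen path would have the lower barrier. Unless something else is named, an energy here is an electronic energy at ωB97M-V/def2-TZVP on geometries from B3LYP-D3(BJ)/def2-SVP in the gas phase and a barrier is counted from the separated molecules. The blind forecast that the cyanomethyl-bearing carbon at terminal nitrogen path would have the lower barrier does not hold: the barrier in electronic energy above the separated molecules at ωB97M-V/def2-TZVP//B3LYP-D3(BJ)/def2-SVP in the gas phase on the cyanomethyl-bearing carbon at terminal nitrogen path, 19.9 kcal/mol, and that on the cyanomethyl-bearing carbon at substituted nitrogen path, 20.4 kcal/mol, are about the same. Expressed as a single gap, the barrier in electronic energy above the separated molecules at ωB97M-V/def2-TZVP//B3LYP-D3(BJ)/def2-SVP in the gas phase of the cyanomethyl-bearing carbon at substituted nitrogen path and that of the cyanomethyl-bearing carbon at terminal nitrogen path lie 0.5 kcal/mol apart, which counts as about the same. The cyanomethyl-bearing carbon at terminal nitrogen path and the cyanomethyl-bearing carbon at substituted nitrogen path lie too close to name a winner.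

What do the two saddle points have in common, and where do they part? In each of them the reacting atoms N7, N1, N2, C8 and C9 form a ring of five atoms. By bond order is meant the Wiberg bond order in the IAO basis, by charge the IAO charge, at B3LYP-D3(BJ)/def2-SVP. On the position of the saddle points along the paths, the transition state is early in both paths. The two paths are about the same in the mean share of their change in bond order that the two forming bonds have made, the charge on N7 and the charge on N2, all at the transition state. One measure does set the two apart: the synchronicity at the transition state of the cyanomethyl-bearing carbon at terminal nitrogen path, 0.98, is larger than that at the transition state of the cyanomethyl-bearing carbon at substituted nitrogen path, 0.91. The two alkene carbons can also be compared directly. The atom that carries the cyanomethyl group comes to a charge of 0.00 e on C9 at the transition state of the cyanomethyl-bearing carbon at terminal nitrogen path, and its neighbour comes to a charge of -0.11 e on C8. In the other orientation the same atom shows a charge of 0.06 e on C9 at the transition state of the cyanomethyl-bearing carbon at substituted nitrogen path, and its neighbour shows a charge of -0.15 e on C8.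

Beyond the saddle points come the two bicyclic products, and the reaction energy in electronic energy between the separate, relaxed molecules of the two sides at ωB97M-V/def2-TZVP//B3LYP-D3(BJ)/def2-SVP in the gas phase on the cyanomethyl-bearing carbon at terminal nitrogen path, -32.8 kcal/mol, is lower than that on the cyanomethyl-bearing carbon at substituted nitrogen path, -31.6 kcal/mol. For the method that supplied the geometries, the barrier in electronic energy above the separated molecules at B3LYP-D3(BJ)/def2-SVP in the gas phase on the cyanomethyl-bearing carbon at terminal nitrogen path, 13.4 kcal/mol, and that on the cyanomethyl-bearing carbon at substituted nitrogen path, 13.9 kcal/mol, are about the same.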